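The forecaster could see the drawn structures, the bonds that change, the level, the medium and what was asked, and it could see no number of the calculation.

The reaction as drawn is `c1cc2c(nccc2N2CCN(c3cc(n[c:1](n3)[Cl:8])C)CC2)cc1Cl.[n-:9]1nccc1>>C1CN(CCN1c1ccnc2cc(ccc21)Cl)c1cc(C)n[c:1](n1)-[n:9]1nccc1.[Cl-:8]`. The drawing shows an attack by an anionic nucleophile at an aromatic carbon that carries a halogen.

What do the structures show? C1 lies between two ring nitrogens of the pyrimidine and bears Cl8. The same ring carries a methyl group and a piperazine ring, whose far nitrogen bears a chloroquinoline. The pyrazolide is a five-membered ring with two adjacent nitrogens. Its formal negative charge stands on N9. C1-N9 forms and C1-Cl8 breaks.

How high should the barrier be? The forecaster reasoned that the two ring nitrogens could hold the incoming negative charge, so that C1 should be a good electrophilic site. It expected the piperazine nitrogen and the methyl group to push electron density into the ring, which would leave the substrate less activated than a bare chloropyrimidine. The forecaster judged the pyrazolide a moderate nucleophile, with its charge spread over two nitrogens and the ring. The forecaster assumed a bound ion-molecule pair in which some binding would be given up at the transition state. The forecaster concluded with one figure for the barrier.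

What should the two changing bonds look like at the transition state? The forecaster expected C1-N9 to be clearly longer than a finished bond. It expected C1-Cl8 to be stretched beyond its normal length because C1 would be nearly tetrahedral and the chloride would have begun to depart.

Both geometries and energies are those of OrbMol v2, a neural network potential. In all that follows, gas-phase free energy (298 K, 1 atm, low modes treated after Grimme) is meant, counted from the two partners' complex, where nothing else is named.

The first question is the height of the climb. The calculation arrives at a barrier that comes to 20.1 kcal/mol. The blind guess of 14.0 kcal/mol for the barrier lay 6.1 kcal/mol too low. Beside that climb stands a -27.9 kcal/mol reaction energy from start to end of the path, with the products still together as one complex. The path started from one starting conformer.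

How far have the two bonds changed? Charges and Wiberg bond orders are those of GFN2-xTB. The computed structure shows C1-N9 with a bond order of 0.39 in the transition structure, beside C1-Cl8 with a bond order of 0.90.

Now the lengths, with the new bond taken up here. The optimised structures have C1-N9 of length 1.42 Å at the path's product end and C1-N9 at 1.98 Å in the transition structure. The guess of 1.82 Å for C1-N9 ended up 0.16 Å too short.

The bond to chlorine remains. Here the computation returns C1-Cl8 measuring 1.76 Å at the path's reactant end and C1-Cl8 at 1.78 Å at the transition state. The forecast of 2.10 Å for C1-Cl8 lay 0.32 Å too long. The potential imitates ωB97M-V in def2-TZVPD. One shift fitted to DFT on similar steps lowered the energy of the saddle point by three tenths of a kcal/mol.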